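`CO[C:5]([O:3][CH2:2][C:6](C1OCCO1)=[CH2:1])=[S:4]>>CO[C:5](=[O:3])[S:4][CH2:1][C:6](C1OCCO1)=[CH2:2]` is the 1,3-dioxolan-2-yl member, and `CO[C:5]([O:3][CH2:2][C:6](c1ccccc1)=[CH2:1])=[S:4]>>CO[C:5](=[O:3])[S:4][CH2:1][C:6](c1ccccc1)=[CH2:2]` is the phenyl member. The pair shown is made of two reactions of a single class: each time, from left to right as drawn, a [3,3] rearrangement of an O-allylic thiono compound to the S-allylic thiolo compound, drawn as one step.

Both reactions share the same labelled chain, with a methoxy group on C5. On the left-hand side of each, C5 carries a double bond to S4 and a single bond to O3; O3 is joined to the methylene carbon C2, C2 to C6, and C6 by a double bond to the terminal methylene carbon C1. The right-hand side has a new bond, S4-C1, and O3-C2 is gone. C5-O3 rises to a double bond, as does C2-C6, while S4-C5 and C6-C1 each drop to a single bond. C1 is now a methylene carbon between S4 and C6, and C2 is the terminal methylene carbon. The one group changed from member to member is the substituent on C6. In the 1,3-dioxolan-2-yl member it is a five-membered ring with two oxygens, bound through the carbon between them; in the phenyl member it is a six-membered carbon ring, bound through one ring carbon. On both sides the group sits on C6 itself, the atom shared by C2-C6 and C6-C1.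

A difference of 1.0 kcal/mol or less is too close to call; above that, the lower reaction energy is the more negative or less positive one; the structures of reactants and products were optimised once, at B3LYP-D3(BJ)/def2-SVP, and both levels use them; the reaction energies compared are electronic ones, for the gas phase; a reaction energy is, for both members, the difference between the reactant and the product, each at its lowest located minimum, left-hand side subtracted from right-hand side. At B3LYP-D3(BJ)/def2-SVP, -12.8 kcal/mol is computed as the reaction energy of the 1,3-dioxolan-2-yl member, -15.0 kcal/mol as that of the phenyl member; the phenyl member's reaction energy is the lower of the two, by 2.2 kcal/mol. Taken at ωB97M-V/def2-TZVP, the reaction energy is -15.2 kcal/mol in the 1,3-dioxolan-2-yl member's case and -16.6 kcal/mol in the phenyl member's; the two differ by 1.4 kcal/mol, with the phenyl member the lower. Run the phenyl member's reaction forwards and the 1,3-dioxolan-2-yl member's backwards, on paper: the energy of that exchange is the phenyl member's reaction energy less the 1,3-dioxolan-2-yl member's. The 1,3-dioxolan-2-yl member's reaction energy shifts by -2.4 kcal/mol between B3LYP-D3(BJ)/def2-SVP and ωB97M-V/def2-TZVP; the phenyl member's shifts by -1.6 kcal/mol; that takes the difference from -2.2 kcal/mol to -1.4 kcal/mol: a change of 0.8 kcal/mol. In this class, where 155 pairs of 135 reactions are counted, signs aside, the median is 1.5 kcal/mol for a reaction energy's shift and 0.4 kcal/mol for a difference's change, and 0.7 kcal/mol bounds the change in eight pairs out of ten; of 72 pairs with a lower member at B3LYP-D3(BJ)/def2-SVP, that member is still the lower at ωB97M-V/def2-TZVP in 58, the other one in none, and the call is too close in 14; this pair is one of the pairs counted for the class. Looking ahead to the next pair of this class, the difference at ωB97M-V/def2-TZVP can be put equal to the one at B3LYP-D3(BJ)/def2-SVP, a rule that is off by 0.7 kcal/mol or less eight times out of ten; the ranking is kept in 58 of 72 ranked pairs; one reaction energy alone shifts by 1.5 kcal/mol in the median, at least double the 0.4 kcal/mol of a difference; what is measured is the change of level, not the error of either level. This pair's own difference changes by 0.8 kcal/mol between the two settings, outside the rule's 0.7 kcal/mol; the ranking is the same both times: the phenyl member lies lower at B3LYP-D3(BJ)/def2-SVP and at ωB97M-V/def2-TZVP.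

How often such an estimate holds was counted on some computed cases of the class; for further cases it may hold less often.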